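Exam question: for the step `O=[N+]([O-])c1cccc([S@@:8](=O)[O:6][CH2:9][C:2]#[CH:4])c1>>O=[N+]([O-])c1cccc([S@:8](=O)([CH:4]=[C:2]=[CH2:9])=[O:6])c1`, how high is the barrier at each of three levels of theory, and what does each change of level do to it?

The bond C4-S8 has to form and the bond C9-O6 has to break. In the reactant `[CH:4]#[C:2][CH2:9][O:6][S@:8](=O)c1cccc([N+](=O)[O-])c1`, sulfur S8 carries the aryl ring with its nitro group, one doubly bonded oxygen and O6, and O6 leads through the methylene carbon C9 to the alkyne carbon C2 and its terminal partner C4. In the product `[CH2:9]=[C:2]=[CH:4][S:8](=O)(=[O:6])c1cccc([N+](=O)[O-])c1`, C4 is bonded to S8 and O6 is a second doubly bonded oxygen on sulfur. The three carbons stay linked: C4-C2 goes from a triple to a double bond, C2-C9 rises to a double bond, and O6-S8 rises to a double bond. As drawn, from left to right, this step is a [2,3] rearrangement of a propargyl sulfinate to an allenyl sulfone. At the saddle point the reacting atoms S8, O6, C9, C2 and C4 form a ring of five atoms.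

The saddle point and the minima on both sides were optimised at B3LYP-D3(BJ)/def2-SVP; PBE0-D3(BJ)/def2-SVP and ωB97M-V/def2-TZVP are single points on those geometries. What does going from the level of the optimisation to each single point do to the barrier? How high is the barrier at each level? And what reaction energy does each level give?

What follows is electronic energy at B3LYP-D3(BJ)/def2-SVP in the gas phase wherever nothing else is named, with each barrier counted from the reactant at its lowest located minimum. Start with the shifts. For the single point that keeps the basis set, in electronic energy in the gas phase, the change from B3LYP-D3(BJ)/def2-SVP to PBE0-D3(BJ)/def2-SVP//B3LYP-D3(BJ)/def2-SVP lowers the barrier, counted from the reactant at its lowest located minimum, by 4.3 kcal/mol. For the single point that changes functional and basis set alike, in electronic energy in the gas phase, the change from B3LYP-D3(BJ)/def2-SVP to ωB97M-V/def2-TZVP//B3LYP-D3(BJ)/def2-SVP lowers the barrier, counted from the reactant at its lowest located minimum, by 4.7 kcal/mol.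

The barriers themselves come next, in the same order of levels, with the level of the optimisation at the head. On the geometries optimised at B3LYP-D3(BJ)/def2-SVP, the saddle point's and those of the minima on both sides, the barrier in electronic energy above the reactant at its lowest located minimum in the gas phase comes to 33.4 kcal/mol at B3LYP-D3(BJ)/def2-SVP, 29.1 kcal/mol at PBE0-D3(BJ)/def2-SVP and 28.7 kcal/mol at ωB97M-V/def2-TZVP.

The two ends of the step remain, taken as separate molecules. The level of the optimisation gives a -1.5 kcal/mol reaction energy in electronic energy between the separate, relaxed molecules of the two sides at B3LYP-D3(BJ)/def2-SVP in the gas phase. The single point that keeps the basis set gives a -5.4 kcal/mol reaction energy in electronic energy between the separate, relaxed molecules of the two sides at PBE0-D3(BJ)/def2-SVP//B3LYP-D3(BJ)/def2-SVP in the gas phase. The single point that changes functional and basis set alike gives a -13.8 kcal/mol reaction energy in electronic energy between the separate, relaxed molecules of the two sides at ωB97M-V/def2-TZVP//B3LYP-D3(BJ)/def2-SVP in the gas phase.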